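`C[C:1]([CH:6]=[CH2:4])=[CH2:3].CN(C)C(=O)[CH:2]=[CH2:7]`

Two new carbon-carbon bonds have to be made here, C4-C2 and C3-C7. Along the diene, C6-C1 rises to a double bond, C4-C6 drops to a single bond and C1-C3 drops to a single bond. On the alkene that carries the dimethylamide group, C2-C7 drops to a single bond. The methyl member gives a drawing to work from: `C[C:1]([CH:6]=[CH2:4])=[CH2:3].CN(C)C(=O)[CH:2]=[CH2:7]>>CN(C)C(=O)[C@H:2]1[CH2:4][CH:6]=[C:1](C)[CH2:3][CH2:7]1`. In each of the six members the reacting atoms form a ring of six atoms at the transition state. The product keeps one double bond in its ring, between C6 and C1, and the dimethylamide group stays on C2.

The alkene is the same throughout, `C=CC(=O)N(C)C`. The diene changes in one place only, the group on C1. That carbon lies inside the diene chain: C3 is bonded directly to it, and C4 is reached through C6. Sorted by the atom that joins the group to C1, the members fall into three groups. Carbon does the joining in the methyl member `C=CC(=C)C`, the trifluoromethyl member `C=CC(=C)C(F)(F)F` and the cyano member `C=CC(=C)C#N`. A halogen does it in the fluoro member `C=CC(=C)F` and the chloro member `C=CC(=C)Cl`. Oxygen does it in the methoxy member `C=CC(=C)OC`.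

A chemist choosing a diene has three questions. How high is the climb in each member? How far have the two new bonds come at the top of it? And does anything at the reacting atoms go along with the height of the climb?

Unless something else is named, an energy here is an electronic energy at ωB97M-V/def2-TZVP on geometries from B3LYP-D3(BJ)/def2-SVP in the gas phase, and a barrier is counted from the separated molecules. The members are compared by their endo transition states, and the exo ones are left out. Start with methyl beside fluoro, where the barrier in electronic energy above the separated molecules at ωB97M-V/def2-TZVP//B3LYP-D3(BJ)/def2-SVP in the gas phase for the fluoro member, 17.9 kcal/mol, is higher than that for the methyl member, 16.4 kcal/mol. Put the trifluoromethyl group beside the methoxy group, and the barrier in electronic energy above the separated molecules at ωB97M-V/def2-TZVP//B3LYP-D3(BJ)/def2-SVP in the gas phase for the methoxy member, 16.2 kcal/mol, is higher than that for the trifluoromethyl member, 14.8 kcal/mol. That leaves the cyano and chloro members, where the barrier in electronic energy above the separated molecules at ωB97M-V/def2-TZVP//B3LYP-D3(BJ)/def2-SVP in the gas phase for the cyano member, 15.7 kcal/mol, is lower than that for the chloro member, 16.9 kcal/mol. All six lie inside a range of 3.1 kcal/mol between the lowest and the highest value of the barrier in electronic energy above the separated molecules at ωB97M-V/def2-TZVP//B3LYP-D3(BJ)/def2-SVP in the gas phase in the series.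

Now the top of the climb itself. By bond order is meant the Wiberg bond order in the IAO basis, by charge the IAO charge, at B3LYP-D3(BJ)/def2-SVP. In the calculation, the transition state is early in all six members. Which of the two new bonds has come further? C3-C7 at the transition state of the methyl member, 2.08 Å, is shorter than C4-C2, 2.47 Å. The next thing to read is the open gap between C4 and C2 in each member. At that gap, in rising order of the length of C4-C2 at the transition state: the fluoro member, 2.47 Å, and the methyl member, 2.47 Å, and the chloro member, 2.48 Å, and the trifluoromethyl member, 2.48 Å, about the same; the cyano member, 2.52 Å; the methoxy member, 2.65 Å. The other new bond stands at a C3-C7 distance of 2.06 Å at the transition state of the methoxy member and a C3-C7 distance of 2.10 Å at the transition state of the trifluoromethyl member.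

C3 is bonded directly to C1 in every member. The next thing to ask is what charge C3 carries at the transition state. Among the groups joined through carbon, the calculation has a charge of -0.26 e on C3 at the transition state of the methyl member, a charge of -0.24 e on C3 at the transition state of the trifluoromethyl member and a charge of -0.23 e on C3 at the transition state of the cyano member. With a halogen or oxygen on C1 come a charge of -0.30 e on C3 at the transition state of the fluoro member, a charge of -0.26 e on C3 at the transition state of the chloro member and a charge of -0.29 e on C3 at the transition state of the methoxy member.

Does the charge on C3 at the transition state go along with the barrier here?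

Among the six members, in every pair that differs in both, the lower barrier in electronic energy above the separated molecules at ωB97M-V/def2-TZVP//B3LYP-D3(BJ)/def2-SVP in the gas phase goes with the less negative charge on C3 at the transition state; in three further pairs the barrier differs though that charge does not.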